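`C[C@@H](C(=O)C(F)(F)F)[c:2]1[n:9][s:8][c:7](=O)[o:1]1>>C[C@@H](C(=O)C(F)(F)F)[C:2]#[N+:9][S-:8].O=[C:7]=[O:1]`

`COC(OC)[C@H](C)[c:2]1[n:9][s:8][c:7](=O)[o:1]1>>COC(OC)[C@H](C)[C:2]#[N+:9][S-:8].O=[C:7]=[O:1]`

The two reactions drawn here belong to one class: read from left to right, each is a loss of carbon dioxide from a 1,3,4-oxathiazol-2-one to a nitrile sulfide.

Both members start from the same five-membered ring, and every bond change happens in that ring. Going round it, the ring atoms are O1, C2, N9, S8 and C7, and C7 also carries a carbonyl oxygen outside the ring. Two bonds break in each reaction, C2-O1 and S8-C7, and no bond forms between atoms that start apart. C7-O1 rises to a double bond, and C2-N9 is drawn as a triple bond in the product. The ring falls into two pieces. One is carbon dioxide, built from C7, O1 and the carbonyl oxygen. The other is the nitrile sulfide, an open chain of C2, N9 and S8, drawn with a positive charge on N9 and a negative charge on S8. C2 carries a side chain that begins with a carbon bearing a hydrogen and a methyl group. That carbon sits next to the reacting atoms. The one change is on it: the trifluoroacetyl member has a ketone carbonyl capped by a trifluoromethyl group, and the dimethoxymethyl member has a carbon bearing a hydrogen and two methoxy groups. The changed group is attached two bonds from C2, and it is drawn alike on both sides of the arrow.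

No lower barrier is named where the two lie within 1.0 kcal/mol; the energies at both levels rest on the geometries optimised at B3LYP-D3(BJ)/def2-SVP; the barriers are told in electronic energy, in the gas phase; a barrier means, for both members, the height above the reactant at its lowest located minimum. At B3LYP-D3(BJ)/def2-SVP the barrier is 34.6 kcal/mol for the trifluoroacetyl member and 31.0 kcal/mol for the dimethoxymethyl member, a gap of 3.6 kcal/mol with the dimethoxymethyl member as the lower. For the trifluoroacetyl member the barrier at ωB97M-V/def2-TZVP is 42.0 kcal/mol, for the dimethoxymethyl member it is 37.4 kcal/mol, a gap of 4.6 kcal/mol with the dimethoxymethyl member as the lower. The barriers move by +7.4 kcal/mol for the trifluoroacetyl member and by +6.4 kcal/mol for the dimethoxymethyl member between B3LYP-D3(BJ)/def2-SVP and ωB97M-V/def2-TZVP; with its sign, as the dimethoxymethyl member's barrier less the trifluoroacetyl member's, the gap reads -3.6 kcal/mol and then -4.6 kcal/mol: a move of 1.0 kcal/mol. Among 189 counted pairs that 157 reactions of the class form, the same change of level moves a barrier by 7.5 kcal/mol in the median and a pair's gap by 0.4 kcal/mol, sizes without sign; eight of ten gaps move by 1.0 kcal/mol or less; among the 73 pairs with a called gap at B3LYP-D3(BJ)/def2-SVP the order is the same at ωB97M-V/def2-TZVP for 71, the other way round for none and too close to call for 2; this pair is one of those counted. Where a further pair of the class comes in, the gap at ωB97M-V/def2-TZVP is usually found within 1.0 kcal/mol of the gap at B3LYP-D3(BJ)/def2-SVP; a barrier by itself moves by 7.5 kcal/mol in the median, at least twice as far as a gap (0.4 kcal/mol); how true either level is lies outside these numbers. The gap of this pair moves by 1.0 kcal/mol, which lies within the 1.0 kcal/mol of eight in ten; the dimethoxymethyl member has the lower barrier at B3LYP-D3(BJ)/def2-SVP and at ωB97M-V/def2-TZVP alike: the order holds.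

How often such an estimate holds was counted on some computed cases of the class; for further cases it may hold less often.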